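Start with what the drawing itself shows. The reaction under scrutiny is `Cc1cc(-c2cccc(Cl)c2)c[c:6]([N:4]=[N+:9]=[N-:3])[n:5]1>>Cc1cc(-c2cccc(Cl)c2)c[c:6]2[n:4][n:9][n:3][n:5]12`. The six-membered ring carries the azide group on C6, and C6 is bonded to the ring nitrogen N5. On the other side of N5, the neighbouring ring carbon bears a methyl group, and the ring carbon opposite N5 bears a chlorophenyl group. The azide chain runs N4, N9, N3, with a formal plus charge on N9 and a formal minus charge on N3. The one bond drawn as new is N5-N3, and it closes a five-membered ring of C6, N4, N9, N3 and N5, fused to the six-membered ring.

As drawn, from left to right, this step is an azide-tetrazole ring closure.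

Before any energy can be weighed, one thing has to be known: where do the geometries come from? The saddle point and the minima on both sides were optimised at B3LYP-D3(BJ)/def2-SVP, and every other level here is a single point on those geometries. Two questions stay open. How high is the barrier at each level, and how far does each value stand from the one at the geometry's own level? The setting, unless another is named: electronic energy, B3LYP-D3(BJ)/def2-SVP, the gas phase, with a barrier measured from the reactant at its lowest located minimum.

The reference value is a barrier of 19.8 kcal/mol in electronic energy above the reactant at its lowest located minimum at B3LYP-D3(BJ)/def2-SVP in the gas phase. What do the single points bring? One of them yields a barrier of 18.0 kcal/mol in electronic energy above the reactant at its lowest located minimum at B3LYP/6-31G(d)//B3LYP-D3(BJ)/def2-SVP in the gas phase. The next calculation returns a barrier of 20.7 kcal/mol in electronic energy above the reactant at its lowest located minimum at M06-2X/6-31G(d)//B3LYP-D3(BJ)/def2-SVP in the gas phase. Another arrives at a barrier of 22.0 kcal/mol in electronic energy above the reactant at its lowest located minimum at M06-2X/6-311+G(d,p)//B3LYP-D3(BJ)/def2-SVP in the gas phase. The last of the set yields a barrier of 19.7 kcal/mol in electronic energy above the reactant at its lowest located minimum at ωB97M-V/def2-TZVP//B3LYP-D3(BJ)/def2-SVP in the gas phase.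

What separates the two ends of the step? The geometry's own level gives a reaction energy that comes to -0.5 kcal/mol in electronic energy between the reactant and the product, each at its lowest located minimum at B3LYP-D3(BJ)/def2-SVP in the gas phase. The single points follow in the same order, beginning with a reaction energy that comes to -2.6 kcal/mol in electronic energy between the reactant and the product, each at its lowest located minimum at B3LYP/6-31G(d)//B3LYP-D3(BJ)/def2-SVP in the gas phase. Next stands a reaction energy that comes to -6.8 kcal/mol in electronic energy between the reactant and the product, each at its lowest located minimum at M06-2X/6-31G(d)//B3LYP-D3(BJ)/def2-SVP in the gas phase. After that comes a reaction energy that comes to -4.1 kcal/mol in electronic energy between the reactant and the product, each at its lowest located minimum at M06-2X/6-311+G(d,p)//B3LYP-D3(BJ)/def2-SVP in the gas phase. The set closes with a reaction energy that comes to -5.6 kcal/mol in electronic energy between the reactant and the product, each at its lowest located minimum at ωB97M-V/def2-TZVP//B3LYP-D3(BJ)/def2-SVP in the gas phase.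

That leaves the distance of each barrier from the reference value, taken level by level. To begin with, going from B3LYP-D3(BJ)/def2-SVP to B3LYP/6-31G(d)//B3LYP-D3(BJ)/def2-SVP, in electronic energy in the gas phase, lowers the barrier, counted from the reactant at its lowest located minimum, by 1.8 kcal/mol. Next, going from B3LYP-D3(BJ)/def2-SVP to M06-2X/6-31G(d)//B3LYP-D3(BJ)/def2-SVP, in electronic energy in the gas phase, moves the barrier, counted from the reactant at its lowest located minimum, by 0.9 kcal/mol: the two values count as about the same. Then going from B3LYP-D3(BJ)/def2-SVP to M06-2X/6-311+G(d,p)//B3LYP-D3(BJ)/def2-SVP, in electronic energy in the gas phase, raises the barrier, counted from the reactant at its lowest located minimum, by 2.2 kcal/mol. And for the last of the set, going from B3LYP-D3(BJ)/def2-SVP to ωB97M-V/def2-TZVP//B3LYP-D3(BJ)/def2-SVP, in electronic energy in the gas phase, moves the barrier, counted from the reactant at its lowest located minimum, by 0.1 kcal/mol: the two values count as about the same.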